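Let us start with what stands on the board, `[H]/N=[C:3](/[CH:4]=[C:7](N)N)[CH2:2]N`. C3 is the imine carbon: it carries the nitrogen with its hydrogen, the methylene carbon C2 and the vinylic carbon C4. C2 bears an amino group. C4 is doubly bonded to C7, and C7 carries two amino groups. Now the product, `N=[C:3]=[CH:4][C:7](N)(N)[CH2:2]N`. There C2 is attached to C7, which keeps both amino groups, and C3 is left with only two neighbours, the nitrogen and C4.

We read the changes off the two drawings. C2-C3 breaks and C2-C7 forms: the aminomethyl group moves from one end of the three-carbon chain to the other. C7-C4 drops to a single bond, and C3-C4 rises to a double bond, so C3 ends up in a cumulated unit with the nitrogen on one side and C4 on the other. At the saddle point the reacting atoms C2, C3, C4 and C7 form a ring of four atoms.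

How high is the barrier for such a shift of a carbon group? And how far does the answer depend on the level we choose for the energy? We need a convention before any energy goes on the board: the level is B3LYP-D3(BJ)/def2-SVP in the gas phase and the energies are given in electronic energy, unless something else is named; a barrier is counted from the minimum at the reactant end of the path. The saddle point and the minima on both sides were optimised there, and every other level is a single point on those geometries.

We begin with the shifts. What does the dispersion term contribute within the geometry's own level? In the calculation, at B3LYP-D3(BJ)/def2-SVP, in electronic energy, the D3(BJ) dispersion term lowers the barrier, counted from the minimum at the reactant end of the path, by 1.3 kcal/mol. Next we change both the method and the basis set. For the next level we find that going from B3LYP-D3(BJ)/def2-SVP to M06-2X/def2-TZVP//B3LYP-D3(BJ)/def2-SVP, in electronic energy in the gas phase, raises the barrier, counted from the minimum at the reactant end of the path, by 4.6 kcal/mol. For the last one, going from B3LYP-D3(BJ)/def2-SVP to ωB97M-V/def2-TZVP//B3LYP-D3(BJ)/def2-SVP, in electronic energy in the gas phase, raises the barrier, counted from the minimum at the reactant end of the path, by 4.3 kcal/mol.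

Now the barriers themselves go on the board: on the geometries optimised at B3LYP-D3(BJ)/def2-SVP, the saddle point's and those of the minima on both sides, the barrier in electronic energy above the minimum at the reactant end of the path in the gas phase comes to 79.1 kcal/mol at B3LYP-D3(BJ)/def2-SVP, 80.4 kcal/mol at B3LYP/def2-SVP, 83.7 kcal/mol at M06-2X/def2-TZVP and 83.4 kcal/mol at ωB97M-V/def2-TZVP.

What about the energy between the two minima, from the imine to the cumulated product? At the geometry's own level we obtain a reaction energy in electronic energy between the minima at the two ends of the path at B3LYP-D3(BJ)/def2-SVP in the gas phase that comes to 28.9 kcal/mol. With the dispersion term left out there is a reaction energy in electronic energy between the minima at the two ends of the path at B3LYP/def2-SVP//B3LYP-D3(BJ)/def2-SVP in the gas phase that comes to 29.1 kcal/mol. The third level yields a reaction energy in electronic energy between the minima at the two ends of the path at M06-2X/def2-TZVP//B3LYP-D3(BJ)/def2-SVP in the gas phase that comes to 22.6 kcal/mol. The fourth level comes with a reaction energy in electronic energy between the minima at the two ends of the path at ωB97M-V/def2-TZVP//B3LYP-D3(BJ)/def2-SVP in the gas phase that comes to 22.7 kcal/mol.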